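`C1C[N:8]([CH3:3])[C:1]1=[O:4]`

Two bonds carry this step: O4-H3 has to be made and C3-H3 has to be broken. The whole change, with labels on the reacting atoms, is `C1C[N:8]([CH3:3])[C:1]1=[O:4]>>C1C[N+:8]([CH2-:3])=[C:1]1[OH:4]`.

What does the starting molecule look like? The reactant `[CH3:3][N:8]1CC[C:1]1=[O:4]` is a four-membered ring that holds a nitrogen atom and a carbonyl carbon side by side. N8 carries a methyl group, whose carbon is C3, and H3 is one of the hydrogens on that carbon. C1 is the ring carbon next to N8, and O4 is the oxygen bound to it.

What does the drawn product ask for? In `[CH2-:3][N+:8]1=[C:1]([OH:4])CC1` the former H3 sits on O4, C3 is left as a methylene end with a formal negative charge, and N8 bears a formal positive charge. The bond C1-O4 drops to a single bond, and C1-N8 rises to a double bond. The ring itself keeps its four atoms, and no atom leaves the molecule.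

Three questions are open. Do the two bonds to H3 change one by one or as a pair? Where do the atoms stand on the way up and at the product end of the path? How high is the climb?

To follow the bonds a measure is needed, and here bond orders are Wiberg bond orders in the IAO basis. To follow the energy a convention is needed as well: the level is B3LYP-D3(BJ)/def2-SVP in the gas phase and the energies are given in electronic energy, unless something else is named; a barrier is counted from the minimum at the reactant end of the path.

The sequence comes up now. As for the two bonds that hold H3, along the path C3-H3 and O4-H3 change together.

Where is H3 on the way from carbon to oxygen? The thing to look at is its distance to each of the two atoms, and the energy that belongs to that position. In the calculation, 24% into the stretch of the path in which the bonds change, the electronic energy at B3LYP-D3(BJ)/def2-SVP in the gas phase stands at 56.3 kcal/mol above the minimum at the reactant end of the path; O4-H3 is 1.35 Å long (bond order 0.31), C3-H3 is 1.56 Å long (0.60).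

What remains to be seen at the other end of the stretch? There the same two distances and the same two bond orders are the ones to read, now beside the energy of a structure that has the hydrogen on oxygen. At that end, 98% into that stretch the energy stands at 64.3 kcal/mol; O4-H3 is 0.98 Å long (bond order 0.81), C3-H3 is 2.53 Å long (0.05).

How high is the top of the path between these two positions? The computed profile has a 67.4 kcal/mol barrier in electronic energy above the minimum at the reactant end of the path at B3LYP-D3(BJ)/def2-SVP in the gas phase. On the same geometries, a second method yields a 67.3 kcal/mol barrier in electronic energy above the minimum at the reactant end of the path at ωB97M-V/def2-TZVP//B3LYP-D3(BJ)/def2-SVP in the gas phase.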